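Let us put the propyl member on the board, as `CCC[C:2]1=[C:4](C(F)(F)F)[C@H:1]2CC[C@@H:8]1[C:3]2=[O:5]>>CCC[C:2]1=[CH:8]CC[CH:1]=[C:4]1C(F)(F)F.[C-:3]#[O+:5]`, and beside it the methoxymethyl reactant, `COC[C:2]1=[C:4](C(F)(F)F)[C@@H:1]2CC[C@H:8]1[C:3]2=[O:5]`. We read the drawing slowly. C3 is the carbonyl carbon, a one-carbon bridge held by C1 and by C8, and it leaves with O5 as carbon monoxide. The bonds that break are C1-C3 and C8-C3. As they break, C2-C8 rises to a double bond, C1-C4 rises to a double bond, C3-O5 rises to a triple bond, and C4-C2 drops to a single bond. The trifluoromethyl group stands on C4, which is joined to C1, and both members have it. The group we have changed stands on C2, which is joined to C8. Neither breaking bond touches C2, then; the change sits one atom away from C8-C3, on a carbon of the drawn double bond.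

That leaves us with some open questions. What does this one change do to the barrier? Does C8-C3, the bond beside the group, stand differently from C1-C3 at the saddle point? And where does the step end in each member?

We start with the energies. The level is ωB97M-V/def2-TZVP//B3LYP-D3(BJ)/def2-SVP in the gas phase, the energies are given in electronic energy and a barrier is counted from the reactant at its lowest located minimum, unless something else is named. On that footing, going from the propyl member to the methoxymethyl member lowers the barrier in electronic energy above the reactant at its lowest located minimum at ωB97M-V/def2-TZVP//B3LYP-D3(BJ)/def2-SVP in the gas phase by 1.1 kcal/mol, from 38.6 kcal/mol to 37.5 kcal/mol.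

Now we look at the two transition states, one bond at a time. Charges are IAO charges and bond orders are Wiberg bond orders in the IAO basis, at B3LYP-D3(BJ)/def2-SVP. We ask of C8-C3 how it stands against C1-C3, taking the propyl member to begin with: at the transition state of the propyl member, C8-C3 and C1-C3 are about equally far along. Now the same question with the methoxymethyl group on C2: C8-C3 and C1-C3 are about equally far along at the transition state of the methoxymethyl member.

Where on the path does the saddle point lie? In the calculation, the transition state is central in both members.

What about the progress of the breaking bonds, the charges on the three atoms at their ends, and the evenness of the change? Here the two members are about the same in the mean share of their change in bond order that the two breaking bonds have made, the charge on C1, the charge on C8, the charge on C3 and the synchronicity, all at the transition state.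

Each path ends in carbon monoxide and a ring with two double bonds, drawn for the propyl member as `CCCC1=CCCC=C1C(F)(F)F`. For these separated products, the reaction energy in electronic energy between the separate, relaxed molecules of the two sides at ωB97M-V/def2-TZVP//B3LYP-D3(BJ)/def2-SVP in the gas phase for the propyl member, 8.9 kcal/mol, is higher than that for the methoxymethyl member, 7.8 kcal/mol.

One pair of barriers remains, taken from the level of the geometries themselves: the barrier in electronic energy above the reactant at its lowest located minimum at B3LYP-D3(BJ)/def2-SVP in the gas phase for the methoxymethyl member, 34.6 kcal/mol, is lower than that for the propyl member, 35.7 kcal/mol.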